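`O=[C:2]=[CH:5]Cl.FC[CH:4]=[O:6]`

Let us draw the two partners and look at what sits on the atoms that are going to react. On the left of the board we put the cumulated partner, with an outer oxygen double-bonded to C2 and C2 double-bonded to C5. C2 carries nothing beyond those two neighbours. C5 carries one hydrogen and one further group, and that group is the place where our four reactions differ. On the right we put `[O:6]=[CH:4]CF`, the same molecule in all four reactions. There C4 is double-bonded to O6 and carries one hydrogen and a fluoromethyl group, with the fluorine on the carbon next to C4.

We write one case out in full, the chloro member: `O=[C:2]=[CH:5]Cl.FC[CH:4]=[O:6]>>O=[C:2]1[C@@H:5](Cl)[C@H:4](CF)[O:6]1`. Reading the drawing, two bonds form, C5-C4 and C2-O6. C5-C2 drops to a single bond, and C4-O6 drops to a single bond as well. The product `O=[C:2]1[O:6][C@@H:4](CF)[C@@H:5]1Cl` is a four-membered ring as drawn, with one oxygen and three carbons in it. The outer oxygen stays on C2 as a carbonyl, and the group from C5 now hangs directly on the ring. No atom in any of these molecules carries a formal charge.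

Now the variation. The partner `O=[C:2]=[CH:5]Cl` has chlorine on C5, `O=[C:2]=[CH:5]F` has fluorine there, `C[CH:5]=[C:2]=O` has a methyl group, and `O=[C:2]=[CH:5]Br` has bromine. The products, in the same spirit, are `O=[C:2]1[O:6][C@H:4](CF)[C@H:5]1F` for the fluoro member, `C[C@@H:5]1[C:2](=O)[O:6][C@H:4]1CF` for the methyl member and `O=[C:2]1[O:6][C@H:4](CF)[C@H:5]1Br` for the bromo member. As drawn, the members fall into two groups: three have a halogen atom joined straight to C5, and one has a carbon joined there. In every member the varied group stands on a reacting atom itself, one bond away from C5 and two bonds away from C2. The fluoromethyl group on C4 stays put throughout, and C2 and O6 look the same from member to member.

What should a group on C5 do to the climb? The forecaster reasoned that O6 would reach C2 first and that C5 would bond to C4 later. The forecaster argued that the barrier would be governed by how electrophilic C2 was and by how well C5 tolerated the negative charge arriving on it. The forecaster thought that a methyl group would donate electron density into its partner. That donation should make C2 a poorer electrophile and should make the charge on C5 less welcome, and the methyl member should then have the highest barrier. All three halogens were expected to withdraw inductively and to ease the charge on C5, and each should be faster than methyl. The forecaster reasoned that the inductive pull would weaken from fluorine to chlorine to bromine. The forecaster assumed that the demand for room at C5 would grow in that same order. The forecaster concluded that fluorine should give the lowest barrier and chlorine the next, with bromine expected to be the highest of the halogens but still below methyl. The forecaster judged that lone-pair donation from the halogens would be too weak to overturn this order.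

Time to bring in the calculation. Before we write any energy on the board, unless something else is named, an energy here is an electronic energy at ωB97M-V/def2-TZVP on geometries from B3LYP-D3(BJ)/def2-SVP in the gas phase, and a barrier is counted from the separated molecules.

As to the four climbs, the blind forecast that the barriers would rise in the order the fluoro member, the chloro member, the bromo member and the methyl member holds: in rising order of the barrier in electronic energy above the separated molecules at ωB97M-V/def2-TZVP//B3LYP-D3(BJ)/def2-SVP in the gas phase: the fluoro member, 12.7 kcal/mol; the chloro member, 18.4 kcal/mol; the bromo member, 19.6 kcal/mol; the methyl member, 22.2 kcal/mol. Between these members we have a range of 9.5 kcal/mol between the lowest and the highest value of the barrier in electronic energy above the separated molecules at ωB97M-V/def2-TZVP//B3LYP-D3(BJ)/def2-SVP in the gas phase in the series. Beside that stands a range of 10.2 kcal/mol between the lowest and the highest value of the barrier in electronic energy above the separated molecules at B3LYP-D3(BJ)/def2-SVP in the gas phase in the series.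

Now the reaction energies, one side of the arrow against the other. In rising order of the reaction energy in electronic energy between the separate, relaxed molecules of the two sides at ωB97M-V/def2-TZVP//B3LYP-D3(BJ)/def2-SVP in the gas phase: the fluoro member, -46.8 kcal/mol; the chloro member, -39.9 kcal/mol; the bromo member, -38.4 kcal/mol; the methyl member, -36.8 kcal/mol.

Does the reaction energy go along with the barrier here?

Among the four members, the reaction energy between the separate, relaxed molecules of the two sides rises with the barrier in electronic energy above the separated molecules at ωB97M-V/def2-TZVP//B3LYP-D3(BJ)/def2-SVP in the gas phase.

Next we turn to the atoms at the transition state. For everything that comes now, by bond order is meant the Wiberg bond order in the IAO basis, by charge the IAO charge, at B3LYP-D3(BJ)/def2-SVP.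

Where does the charge on C5 stand in each member? In rising order of the charge on C5 at the transition state: the bromo member, -0.39 e; the chloro member, -0.34 e; the methyl member, -0.28 e; the fluoro member, -0.03 e.

Does that charge go along with the barrier?

Among the four members, in four of the six pairs that differ in both, the lower barrier in electronic energy above the separated molecules at ωB97M-V/def2-TZVP//B3LYP-D3(BJ)/def2-SVP in the gas phase goes with the less negative charge on C5 at the transition state, in the other two with the more negative: the two do not go one way together.

On to the other three reacting atoms, one column per member. We write down C2 with a charge of 0.44 e at the transition state of the chloro member, C4 with a charge of 0.21 e and O6 with a charge of -0.35 e. Next to that column go C2 with a charge of 0.42 e at the transition state of the fluoro member, C4 with a charge of 0.21 e and O6 with a charge of -0.38 e. The third column holds C2 with a charge of 0.46 e at the transition state of the methyl member, C4 with a charge of 0.21 e and O6 with a charge of -0.45 e. For the remaining column we have C2 with a charge of 0.45 e at the transition state of the bromo member, C4 with a charge of 0.21 e and O6 with a charge of -0.37 e.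

Let us leave the charges and ask about the two forming bonds. How evenly do they change? In rising order of the synchronicity at the transition state: the chloro member, 0.78; the bromo member, 0.85, and the fluoro member, 0.86, about the same; the methyl member, 0.99. One member deserves its own line on the board: C5-C4 and C2-O6 are about equally far along at the transition state of the methyl member.

And how far have those two bonds come at the saddle point? The two forming bonds have made 35% of their change in bond order on average at the transition state of the chloro member, and the two forming bonds have made 30% of their change in bond order on average at the transition state of the fluoro member. Continuing along the board, the two forming bonds have made 34% of their change in bond order on average at the transition state of the methyl member, and the two forming bonds have made 35% of their change in bond order on average at the transition state of the bromo member. The transition state is early in all four members.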